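`N[C:6](N)=[C:3]([NH2:2])[C:4]1(N)CC1`

The bond to be made is C4-C6 and the bond to be broken is C4-C3, and you can read both off the reaction as drawn: `N[C:6](N)=[C:3]([NH2:2])[C:4]1(N)CC1>>N[C:6](N)([C-:3]=[NH2+:2])[C:4]1(N)CC1`. Steps of two public data sets, computed anew, with the same pattern of forming, breaking and order-changing bonds between the same elements make up its class.

What is the reactant? Take `N[C:6](N)=[C:3]([NH2:2])[C:4]1(N)CC1`: it is an alkene, and its double bond joins C6 and C3. C6 carries two amino groups. C3 carries the amino group with N2, and its remaining neighbour is C4. What sits at C4? This carbon is a member of a three-membered carbon ring, whose other two members are methylene groups without labels, and it bears an amino group of its own. Count the amino groups and you find four, each on its own carbon or, at C6, as a pair.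

What has to happen to C4? It gives up its bond to C3 and takes up a bond to C6, so C4-C3 breaks and C4-C6 forms. The ring stays intact as drawn and stays on C4, with the amino group beside it. What becomes of the old double bond? C3-C6 drops to a single bond, and C3-N2 rises to a double bond.

What is new in the product, `N[C:6](N)([C-:3]=[NH2+:2])[C:4]1(N)CC1`? C6 bears C3, C4 and its two amino groups, C3 carries a formal negative charge, and N2 carries a formal positive charge with its two hydrogens still in place. Where do the reacting atoms stand at the saddle point? In the calculation, C3, C4 and C6 form a three-membered ring there, and N2 lies outside it.

Electronic energies in the gas phase, barriers from the minimum at the reactant end of the path; both levels on geometries from B3LYP-D3(BJ)/def2-SVP. From B3LYP/def2-SVP to B3LYP-D3(BJ)/def2-SVP this step's barrier goes from 65.0 kcal/mol to 63.9 kcal/mol: by -1.1 kcal/mol. Among the 116 steps of its class computed alike the median move is -0.1 kcal/mol; between -0.6 kcal/mol and +0.3 kcal/mol lie eight of ten: this step lies under the lower end of that span. The class's median move, -0.1 kcal/mol, is small: what counts on a next step of this class computed alike is the allowance: the barrier at B3LYP/def2-SVP with the median added came within 0.5 kcal/mol of the barrier at B3LYP-D3(BJ)/def2-SVP in eight of ten or more of these steps. On this step itself 65.0 kcal/mol with the median added gives 64.9 kcal/mol, 1.0 kcal/mol from the 63.9 kcal/mol at B3LYP-D3(BJ)/def2-SVP: outside that allowance; taken as it is, the barrier at B3LYP/def2-SVP misses that at B3LYP-D3(BJ)/def2-SVP by 1.1 kcal/mol; this step is itself among the 116 steps counted.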